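Let us start with what the forecaster had in front of it and what it lacked. It had the two drawn molecules, the bonds that change, and the question; it had no energy, no length and no bond order from any calculation. We stand in the same place for a moment. Partner A is `O=C1CCC[CH:3]=[C:6]1Cl`, which bears C3 and C6, and partner B is `C[C:7](=[O:2])[O:8][OH:5]`, which bears O2, O5, C7, O8 and H5. In partner A the double bond C3-C6 lies in a six-membered ring. C6 carries the chlorine and is joined to the ring carbonyl carbon, and C3 carries a hydrogen. In partner B the oxygen O5 sits at the end of the peroxide unit and holds H5, and O8 links it to the carbonyl carbon C7. As drawn, C3-O5 and C6-O5 form and close a three-membered ring. O5-O8 breaks, O5-H5 breaks, and H5-O2 forms, so an acid leaves.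

Now the reasoning from the structures alone. The forecaster pictured O5 going to both carbons at once as an electrophile, while H5 would shift across to O2 inside the peracid. The forecaster judged the alkene a poor nucleophile, since it thought that the ketone and the chlorine would both drain the double bond. The barrier should therefore lie above that of a plain alkyl cyclohexene, it reasoned. The forecaster assumed that the fused product ring would add no further penalty. For the peroxide bond it expected a marked stretch at the saddle point. The hydrogen shift should trail the oxygen transfer somewhat, so H5 was expected to stay closer to O5 than to O2. The forecaster weighed a partly broken peroxide bond against carbon-oxygen bonds that it thought to be already developed, and it concluded that the transition state would be central.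

We turn to the optimised geometry and begin with the peroxide bond. It starts with O5-O8 measuring 1.43 Å at the reactant end of the path, and the saddle point has O5-O8 measuring 1.86 Å at the transition state. For this length, the forecast of 1.87 Å for O5-O8 is 0.01 Å longer than the calculated value and counts as a hit.

Next we look at the hydrogen. The O5-H5 bond starts with O5-H5 measuring 0.99 Å at the reactant end of the path. In the saddle-point structure, O5-H5 at the transition state, 1.01 Å, is shorter than H5-O2, 1.61 Å. The blind forecast of 1.35 Å for H5-O2 at the transition state is 0.26 Å shorter than the calculated value.

The two new carbon-oxygen contacts are the next thing to put on the board: C3-O5 at the transition state, 1.90 Å, is shorter than C6-O5, 2.22 Å. The vibration that carries the system over the top appears as a single imaginary frequency of 489i cm-1. Within that motion, of the stretching of the several forming and breaking bonds in the imaginary mode, C3-O5 makes up 45%, and of the stretching of the several forming and breaking bonds in the imaginary mode, O5-O8 makes up 31%.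

How far has each bond come? A word on definitions: by bond order is meant the Wiberg bond order in the IAO basis, by charge the IAO charge, at B3LYP-D3(BJ)/def2-SVP. On that scale O5-O8 has covered 50% of the way to its product bond order at the transition state, and C3-O5 has covered 46% of the way to its product bond order. For the second carbon, C6-O5 has covered 24% of the way to its product bond order. On the hydrogen side, H5-O2 has covered 14% of the way to its product bond order, and O5-H5 has covered 11% of the way to its product bond order. As for all five, on average the several forming and breaking bonds stand at 29% of their change in bond order. On the character of the saddle point, the blind forecast that the transition state would be central does not hold: this is an early transition state.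

Electrons move between the partners as well: partner A has given up 0.30 e of charge at the transition state.

What remains is the height of the climb. Our convention: energies are given in electronic energy at ωB97M-V/def2-TZVP//B3LYP-D3(BJ)/def2-SVP in the gas phase, unless something else is named, and a barrier is counted from the separated molecules. At the geometry level we can split the climb into parts, and the electronic distortion energy of partner B at B3LYP-D3(BJ)/def2-SVP in the gas phase, 28.5 kcal/mol, is larger than that of partner A, 3.6 kcal/mol. Against that cost stands an electronic interaction energy of -17.7 kcal/mol between the two distorted partners at the transition state at B3LYP-D3(BJ)/def2-SVP in the gas phase. The same level yields a barrier of 14.5 kcal/mol in electronic energy above the separated molecules at B3LYP-D3(BJ)/def2-SVP in the gas phase. The step as a whole ends with a reaction energy of -47.8 kcal/mol in electronic energy between the separate, relaxed molecules of the two sides at ωB97M-V/def2-TZVP//B3LYP-D3(BJ)/def2-SVP in the gas phase. With the single-point energies the calculation arrives at a barrier of 27.9 kcal/mol in electronic energy above the separated molecules at ωB97M-V/def2-TZVP//B3LYP-D3(BJ)/def2-SVP in the gas phase. Set against this figure, the blind forecast of 24.0 kcal/mol for the barrier in electronic energy above the separated molecules at ωB97M-V/def2-TZVP//B3LYP-D3(BJ)/def2-SVP in the gas phase lies 3.9 kcal/mol under the calculated value.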